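`C/[CH:4]=[CH:5]/[CH2:7][O:1]/[CH:9]=[CH:6]/c1ccoc1>>C[C@@H:4]([CH:5]=[CH2:7])[C@H:6](c1ccoc1)[CH:9]=[O:1]`

`C/[CH:4]=[CH:5]/[CH2:7][O:1]/[CH:9]=[CH:6]/C1CC1>>C[C@H:4]([CH:5]=[CH2:7])[C@@H:6](C1CC1)[CH:9]=[O:1]`

Each of the two reactions drawn here, read from left to right, is a Claisen-type [3,3]-sigmatropic rearrangement of an allyl vinyl or allyl aryl ether, sulfide or amine.

One group separates these two structures: the 3-furyl member carries a 3-furyl ring on C6, where the cyclopropyl member carries a cyclopropyl ring. The rest of the two molecules is drawn alike. Each is an allyl vinyl ether with O1 in the middle of its chain. On one side, O1 is bonded to C7, a methylene carbon; C7 is bonded to C5, C5 is double-bonded to C4, and C4 bears a methyl group. On the other side, O1 is bonded to C9, and C9 is double-bonded to C6. In both members C6-C4 forms and O1-C7 breaks. C9-O1 rises to a double bond, and so does C7-C5. C6-C9 drops to a single bond, and so does C5-C4. The group that differs sits directly on C6, an atom that gains a bond in the reaction. Each product is an aldehyde with C9 as its carbonyl carbon. C9 is bonded to C6, which carries the 3-furyl or cyclopropyl ring and is bonded to C4. C4 holds the methyl group and a vinyl group made of C5 and C7.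

No structure is optimised anew in the solvent model: the geometries are the gas-phase ones; for either member a barrier is the height above the reactant at its lowest located minimum; gaps of 1.0 kcal/mol or less are left uncalled; the kind of energy and the level stay the same throughout: electronic energy, at B3LYP-D3(BJ)/def2-SVP. The members are compared by their boat transition states, and the chair ones are left out.

In the gas phase, the 3-furyl member has a barrier of 27.1 kcal/mol and the cyclopropyl member one of 28.6 kcal/mol, a gap of 1.5 kcal/mol with the 3-furyl member as the lower.

In a conductor-like polarizable continuum model of acetonitrile the barrier is 25.5 kcal/mol for the 3-furyl member and 26.8 kcal/mol for the cyclopropyl member, a gap of 1.3 kcal/mol with the 3-furyl member as the lower.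

With the change of medium the 3-furyl member's barrier moves by -1.6 kcal/mol and the cyclopropyl member's by -1.8 kcal/mol; with its sign, as the cyclopropyl member's barrier less the 3-furyl member's, the gap reads +1.5 kcal/mol and then +1.3 kcal/mol: a move of 0.2 kcal/mol.

Taking the counted pairs of the class together, 1,479 pairs of 1,517 reactions, a barrier's move has a median size of 1.3 kcal/mol, a gap's move one of 0.4 kcal/mol, and eight of ten gaps move by no more than 1.0 kcal/mol; of the 855 pairs whose gap is called in the gas phase, the order is kept in the conductor-like model of acetonitrile by 730, turned round by 1 and too close to call for 124; this pair is among those counted.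

When a further pair of the class is taken up, the gap in the conductor-like model of acetonitrile is usually found within 1.0 kcal/mol of the gap in the gas phase; a single barrier is another matter: its median move, 1.3 kcal/mol, is at least twice the gap's, 0.4 kcal/mol; none of these numbers says how accurate the continuum model is.

The gap of this pair moves by 0.2 kcal/mol, which lies within the 1.0 kcal/mol of eight in ten; and the order stands: the lower barrier is the 3-furyl member's in the gas phase and in the conductor-like model of acetonitrile.

How often such an estimate holds was counted on some computed cases of the class; for further cases it may hold less often.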